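`C[C:4]#[N+:2][N-:5][C:6](c1ccoc1)=[O:9]`

You have one bond to make here, C4-O9, and three to rework, N5-C6, C4-N2 and C6-O9, all in the reaction as drawn: `C[C:4]#[N+:2][N-:5][C:6](c1ccoc1)=[O:9]>>C[c:4]1[n:2][n:5][c:6](-c2ccoc2)[o:9]1`. The step drawn here, read from left to right, is a ring closure of an N-acyl nitrile imine to a 1,3,4-oxadiazole.

What is the starting molecule? Read it along its chain from the left. A methyl group sits on C4. C4 is triply bonded to N2, and N2 carries the formal positive charge. N2 is bonded to N5, which carries the formal negative charge. N5 is bonded to the carbonyl carbon C6, C6 is doubly bonded to O9, and C6 also bears a furan ring, attached through a ring carbon that has no bond to the ring oxygen. The chain of reacting atoms runs C4, N2, N5, C6, O9.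

Where are its two ends? They are C4 and O9, so joining them closes a ring. Does the furan ring take part? None of its atoms carries a label, and the methyl group has none either.

What happens to each bond? C4-O9 forms, and it is the new bond of the step. C6-O9 drops to a single bond. N5-C6 rises to a double bond. C4-N2, triple in the reactant, drops to a double bond. Does anything break outright? No: the two nitrogens stay joined to each other, and both substituents stay in place.

The product is a five-membered ring with no formal charges: O9 now links C4 and C6, C4 bears the methyl group, and C6 bears the furan ring.

Gas phase, electronic energies, barriers from the reactant at its lowest located minimum; the geometries come from B3LYP-D3(BJ)/def2-SVP. The barrier of this step: 8.3 kcal/mol at M06-2X/def2-TZVP; 5.1 kcal/mol at ωB97M-V/def2-TZVP; the move, -3.2 kcal/mol. Among the 97 steps of its class computed alike the median move is -3.2 kcal/mol; between -3.4 kcal/mol and -3.1 kcal/mol lie eight of ten: this step lies inside that span. The barrier at M06-2X/def2-TZVP with the class's median added came within 0.2 kcal/mol of the barrier at ωB97M-V/def2-TZVP in eight of ten or more of these steps: allow for as much on a next step of the class. For this step too the sum came within the allowance: 5.1 kcal/mol, 0.0 kcal/mol from its barrier at ωB97M-V/def2-TZVP; without the median added the miss is 3.2 kcal/mol; this step is one of the 97 steps counted.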